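Start with what sits on the reacting atoms in `N/[CH:7]=[CH:8]\O.C=[CH:6][NH:9]N>>C=[CH:6][C@H:7](N)[C@H:8](O)[NH:9]N`. A class here gathers steps in which the same bonds change; in this step a carbon-carbon bond forms, a carbon-nitrogen bond forms, a carbon-nitrogen bond breaks and a carbon-carbon double bond becomes a single bond; its fellow members are steps that start from two molecules, from a public data set, recomputed here. The class takes in which changing bonds share an atom and leaves out all else in a structure; in size the members go up to 10 non-hydrogen atoms.

What are the two molecules? One is a two-carbon alkene: C7 carries an amino group and C8 a hydroxyl group, each carbon also has one hydrogen, and you see those two groups drawn on the same side of the double bond C7-C8. The other is vinylhydrazine: C6 is the inner carbon of a vinyl group, with a methylene end, and it is bonded to N9, a nitrogen that carries one hydrogen and an amino group.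

Which atoms meet? C6 meets C7 and N9 meets C8, and the new bonds are C6-C7 and N9-C8. N9-C6 breaks, and C7-C8 drops to a single bond. At the saddle point you have a ring of four atoms: C6, C7, C8 and N9. What is new in the product? C7 now bears the vinyl group as well as its amino group, C8 bears the hydrazine nitrogen N9 as well as its hydroxyl group, and both carbons are drawn as stereocentres.

Electronic energies in the gas phase, barriers from the separated molecules; both levels on geometries from B3LYP-D3(BJ)/def2-SVP. Between M06-2X/def2-TZVP and ωB97M-V/def2-TZVP this step's barrier moves by +0.1 kcal/mol: from 55.6 kcal/mol to 55.7 kcal/mol. Over 217 steps of the class, computed alike, that change has a median of -0.9 kcal/mol; its middle eight tenths run from -2.0 kcal/mol to +0.2 kcal/mol: this step lies inside that span. The class moves by -0.9 kcal/mol in the median, by less than its allowance; on a single step the median may help or not; for a next step computed alike expect the barrier at ωB97M-V/def2-TZVP within 1.1 kcal/mol of its barrier at M06-2X/def2-TZVP plus the class's median: eight of ten or more of the counted steps lay inside. On this step itself the barrier at M06-2X/def2-TZVP lies 0.1 kcal/mol from the one at ωB97M-V/def2-TZVP; the median added brings it to 54.7 kcal/mol, 1.0 kcal/mol away: within the allowance; here the barrier at M06-2X/def2-TZVP taken as it is lies nearer than the sum. The 217 steps counted include this step.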